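What the forecaster had: the structures, the bonds that change, the level, the medium and what was asked. What it lacked: every number of the calculation. Its starting point was the drawn step: `COC(=O)c1ccc([C:2]2=[CH:5][C@@H:3]([SiH3:4])[CH:9]=[CH:6]2)cc1>>COC(=O)c1ccc([C:2]2=[CH:6][C@H:9]([SiH3:4])[CH:3]=[CH:5]2)cc1`.

As drawn, from left to right, this step is a [1,5]-sigmatropic shift of a silyl group around a cyclopentadiene ring.

Reading the labels, the ring has five carbons: C2, C5, C3, C9 and C6. C3 is the saturated one and carries Si4 and one hydrogen. C2 carries the benzene ring, with the methyl ester group on the far side of that ring. The Si4-C3 bond breaks and the Si4-C9 bond forms. C3 and C9 are neighbours in the ring, so the silyl group moves by one ring position. C3-C5 rises to a double bond and C6-C2 rises to a double bond, while C9-C6 and C2-C5 each drop to a single bond. C2 keeps its aryl group and is a diene carbon on both sides.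

Now the forecast. The forecaster reasoned that a large, polarizable, electropositive silicon would sit comfortably in a bridging position over the ring edge. From that bridging picture the forecaster expected an easy shift and estimated the barrier as a free energy. Si4 should sit symmetrically between C3 and C9 at the saddle point. Both partial bonds should be stretched to one common length beyond a normal single bond from silicon to carbon. The forecaster judged the two ends of the step to be close in energy because the aryl group on C2 would stand two positions from both the leaving and the receiving carbon. The forecaster concluded from the symmetric bridging and the matching ends that the transition state would be central.

Now the geometry. Begin with the bond that has to go, Si4-C3 at 1.92 Å at the reactant end of the path. The other side of the step has the bond that is made, Si4-C9 at 1.92 Å at the product end of the path.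

Next the transition state, one bond at a time. The optimised structure has Si4-C9 at 2.16 Å at the transition state. The forecast of 2.34 Å for Si4-C9 is 0.18 Å longer than the calculated value. On the C3 side the structure has Si4-C3 at 2.16 Å. The forecast of 2.34 Å for Si4-C3 is 0.18 Å longer than the calculated value. Set side by side, Si4-C9 at the transition state, 2.16 Å, and Si4-C3, 2.16 Å, are about the same.

For the electronic side of the structure, charges are IAO charges and bond orders are Wiberg bond orders in the IAO basis, at B3LYP-D3(BJ)/def2-SVP. The two partial bonds to silicon show a bond order of 0.43 for Si4-C9 at the transition state and a bond order of 0.42 for Si4-C3. Around the ring the calculation has a bond order of 1.36 for C3-C5 and a bond order of 1.39 for C6-C2. The other pair of ring bonds stands at a bond order of 1.35 for C9-C6 and a bond order of 1.38 for C2-C5.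

Charges, each atom beside itself. On the silicon the calculation has Si4 with a charge of 0.65 e at the reactant end of the path and Si4 with a charge of 0.68 e at the transition state. The carbon it leaves has C3 with a charge of -0.35 e at the reactant end of the path and C3 with a charge of -0.24 e at the transition state. The carbon it reaches has C9 with a charge of -0.15 e at the reactant end of the path and C9 with a charge of -0.24 e at the transition state.

How far have the two bonds to silicon come? Si4-C9 stands at 50% of its change in bond order, and Si4-C3 stands at 50% of its change in bond order. On average the two forming and breaking bonds stand at 50% of their change in bond order, with a synchronicity of 1.00 at the transition state. Along the path the bonds change in one stage. The blind forecast that the transition state would be central holds: this is a central transition state.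

Energies come at the end of these notes. What follows is free energy (harmonic, 1 atm) at PBE0-D3(BJ)/def2-SVP on geometries from B3LYP-D3(BJ)/def2-SVP in the gas phase wherever nothing else is named, with each barrier counted from the reactant at its lowest located minimum. In the calculation the silyl shift faces a barrier in free energy (harmonic, 1 atm) above the reactant at its lowest located minimum at PBE0-D3(BJ)/def2-SVP//B3LYP-D3(BJ)/def2-SVP in the gas phase that comes to 12.2 kcal/mol. The blind forecast of 15.0 kcal/mol for the barrier in free energy (harmonic, 1 atm) above the reactant at its lowest located minimum at PBE0-D3(BJ)/def2-SVP//B3LYP-D3(BJ)/def2-SVP in the gas phase lies 2.8 kcal/mol over the calculated value.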